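The forecaster could see the two drawn structures, the list of bonds that change, the level and the medium; it could see no energy, no length and no bond order. The reactant `[H]/[N:7]=[C:1]1\[CH:2]=[CH:9]C[CH:3]=[CH:6][NH:10]1` is a seven-membered ring that holds N10 and carries an exocyclic imine nitrogen, N7, on C1. The product `C1[CH:9]2[CH:2]=[C:1]([NH2:7])[N:10]=[CH:6][CH:3]12` is a six-membered ring fused to a three-membered one. Between them C3-C9 forms, across the methylene group that joins C3 and C9, and closes the small ring. H10 leaves the ring nitrogen as N10-H10 breaks and arrives at the exocyclic nitrogen as N7-H10 forms. N7 and N10 are both bonded to C1, so the hydrogen passes from one end of a three-atom unit to the other.

The forecaster reasoned that this hydrogen shift would be the awkward part, since it would run through a four-centre arrangement with a bent path between the two nitrogen atoms. It thought that such a transfer should be costly in itself, and that coupling it to the closure of a small ring would bring no relief. The barrier was therefore expected to exceed that of a plain ring closure of the same kind. For the geometry, the forecaster pictured a carbon-carbon contact that would still be stretched at the saddle point, since the two trigonal carbons should meet at long range. The hydrogen was expected to stand near the midpoint of its journey. The forecaster judged that both events would be under way while the stabilisation of the new ring would only begin to develop, and that the saddle point should therefore lie in the middle of the path.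

The geometry comes before the energy. The optimised saddle point, in which the reacting atoms form a ring of eight, has a C3-C9 distance of 1.57 Å at the transition state, against a C3-C9 distance of 1.56 Å at the product end of the path. On this carbon-carbon separation, the blind forecast of 2.05 Å for C3-C9 at the transition state is 0.48 Å longer than the calculated value. The migrating hydrogen is found with an N10-H10 distance of 1.23 Å and an N7-H10 distance of 1.45 Å. The forecast of 1.30 Å for N7-H10 is 0.15 Å shorter than the calculated value and counts as a hit.

How far has each bond come? For what follows, charges are IAO charges and bond orders are Wiberg bond orders in the IAO basis, at B3LYP-D3(BJ)/def2-SVP. In these terms C3-C9 has made 99% of its change in bond order at the transition state, whereas N7-H10 has made 38% of its change in bond order and N10-H10 has made 41% of its change in bond order. Over the whole course, the path runs in two stages through a single transition state, with no minimum between them. Averaged over the set, the three forming and breaking bonds have made 59% of their change in bond order on average at the transition state. As to the position of the saddle point, the blind forecast that the transition state would be central holds: this is a central transition state.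

The height remains. The convention is this: unless something else is named, an energy here is an electronic energy at ωB97M-V/def2-TZVP on geometries from B3LYP-D3(BJ)/def2-SVP in the gas phase, and a barrier is counted from the minimum at the reactant end of the path. The calculation arrives at a barrier in electronic energy above the minimum at the reactant end of the path at ωB97M-V/def2-TZVP//B3LYP-D3(BJ)/def2-SVP in the gas phase that comes to 57.7 kcal/mol. Set against that number, the blind forecast of 45.0 kcal/mol for the barrier in electronic energy above the minimum at the reactant end of the path at ωB97M-V/def2-TZVP//B3LYP-D3(BJ)/def2-SVP in the gas phase lies 12.7 kcal/mol under the calculated value.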